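Student: I have two computed barriers for one step; how far apart do they lie, and what do I allow for on a next step of its class?

Tutor: Begin with the groups on the reacting atoms, as drawn: `C[N+:8]([C-:6](C1CC1)[CH:1]=[CH2:2])=[CH2:4]>>C[N:8]1[C:6](C2CC2)=[CH:1][CH2:2][CH2:4]1`. As drawn, from left to right, this step is a 1,5-electrocyclisation of a C-vinyl azomethine ylide.

The reactant, `[CH2:2]=[CH:1][C-:6](C1CC1)[N+:8](=[CH2:4])C`, carries two formal charges: plus on N8 and minus on C6. N8 bears a methyl group, and a double bond joins it to C4, a methylene end with two hydrogens and no other group. C6 is bonded to N8 and bears two carbon groups. One is a cyclopropyl group, a three-membered ring that stands unchanged on both sides of the arrow. The other is a vinyl group: C1 carries one hydrogen, and C2 is a second methylene end. The atoms that react run in a chain from C4 through N8, C6 and C1 to C2, with a methylene end at each terminus. The methyl group stands on the nitrogen of this chain, and the cyclopropyl group stands on its central carbon, C6.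

Now take the bonds. C4-C2 forms, and this new bond joins the two methylene ends. C1-C2 drops to a single bond. C6-C1 rises to a double bond. N8-C4 drops to a single bond. No bond breaks, and both formal charges are gone. The product, `C[N:8]1[CH2:4][CH2:2][CH:1]=[C:6]1C1CC1`, is neutral and holds a new five-membered ring of one nitrogen and four carbons, with its double bond at C6, the carbon that bears the cyclopropyl group.

The geometries come from B3LYP-D3(BJ)/def2-SVP; the barriers, electronic energies in the gas phase, count from the reactant at its lowest located minimum. Between B3LYP-D3(BJ)/def2-SVP and ωB97M-V/def2-TZVP this step's barrier moves by -1.2 kcal/mol: from 12.7 kcal/mol to 11.5 kcal/mol. For that change the class's median is -1.6 kcal/mol over 93 steps computed alike; eight of ten lie between -1.9 kcal/mol and -0.6 kcal/mol; this step lies inside that span. In eight of ten or more of these steps the class's median, added to the barrier at B3LYP-D3(BJ)/def2-SVP, gave the barrier at ωB97M-V/def2-TZVP to within 1.0 kcal/mol: on a next step of the class computed alike allow for that much. On this step itself 12.7 kcal/mol with the median added gives 11.1 kcal/mol, 0.4 kcal/mol from the 11.5 kcal/mol at ωB97M-V/def2-TZVP: within that allowance; with nothing added the two barriers lie 1.2 kcal/mol apart; this step is itself among the 93 steps counted.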